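Two bonds concern us in `COCC[C:4](C)=[O+:8][BH3-:3]>>COCC[C@@H:4](C)[O:8][BH2:3]`: H3-C4 forms and B3-H3 breaks. The step drawn here, read from left to right, is a hydride shift from boron to carbon in the Lewis adduct of a borane and a carbonyl compound.

Let us read the left side slowly. B3 carries H3 and two further hydrogens, and it is bound to O8. O8 is drawn with a formal plus charge and a double bond to C4, and B3 with a formal minus charge. C4 carries a methyl group and a two-carbon chain that ends in a methoxy group.

Now the right side. The former H3 is bonded to C4, the formal charges are gone, and B3 keeps its two other hydrogens and its bond to O8. C4-O8 drops to a single bond. C4 now bears four different groups, drawn with a defined configuration.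

What do we mean when we say the barrier of this one saddle point? How high is it? Which number goes on the board, and how far apart do the numbers stand when we change the method on the same structures? And where does the step end?

We need a convention before we can talk at all: what follows is electronic energy at ωB97M-V/def2-TZVP on geometries from B3LYP-D3(BJ)/def2-SVP in the gas phase wherever nothing else is named, with each barrier counted from the reactant at its lowest located minimum. For this saddle point the calculation finds a 15.7 kcal/mol barrier in electronic energy above the reactant at its lowest located minimum at ωB97M-V/def2-TZVP//B3LYP-D3(BJ)/def2-SVP in the gas phase.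

Now we leave the structures as they are and swap the method applied to them. On the geometries optimised at B3LYP-D3(BJ)/def2-SVP, the saddle point's and those of the minima on both sides, the barrier in electronic energy above the reactant at its lowest located minimum in the gas phase comes to 17.4 kcal/mol at B3LYP-D3(BJ)/def2-SVP, 16.1 kcal/mol at B3LYP-D3(BJ)/6-31G(d), 16.2 kcal/mol at M06-2X/6-31G(d), 15.9 kcal/mol at PBE0-D3(BJ)/def2-TZVP and 15.7 kcal/mol at ωB97M-V/def2-TZVP.

Let us take the shifts one at a time. Going from B3LYP-D3(BJ)/def2-SVP to B3LYP-D3(BJ)/6-31G(d)//B3LYP-D3(BJ)/def2-SVP, in electronic energy in the gas phase, lowers the barrier, counted from the reactant at its lowest located minimum, by 1.3 kcal/mol. Next, going from B3LYP-D3(BJ)/def2-SVP to M06-2X/6-31G(d)//B3LYP-D3(BJ)/def2-SVP, in electronic energy in the gas phase, lowers the barrier, counted from the reactant at its lowest located minimum, by 1.2 kcal/mol. And going from B3LYP-D3(BJ)/def2-SVP to PBE0-D3(BJ)/def2-TZVP//B3LYP-D3(BJ)/def2-SVP, in electronic energy in the gas phase, lowers the barrier, counted from the reactant at its lowest located minimum, by 1.5 kcal/mol.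

Where does the step lead? The step has a -31.5 kcal/mol reaction energy in electronic energy between the minima at the two ends of the path at B3LYP-D3(BJ)/def2-SVP in the gas phase. It also has a -31.5 kcal/mol reaction energy in electronic energy between the minima at the two ends of the path at ωB97M-V/def2-TZVP//B3LYP-D3(BJ)/def2-SVP in the gas phase.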